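`O=C[C:2]([CH:5]=[CH2:3])=[N+:6]=[N-:1]`

Two groups sit on the diazo carbon C2 in `O=C[C:2]([CH:5]=[CH2:3])=[N+:6]=[N-:1]>>O=C[C:2]1=[CH:5][CH2:3][N:1]=[N:6]1`: a formyl group and a vinyl group. The vinyl group is made of C5 and C3, with C5 bonded to C2 and C3 as its methylene end. The diazo unit runs from C2 through N6 to N1. N6 is the inner nitrogen and carries the formal positive charge, and N1 is the outer nitrogen and carries the formal negative charge. N1 is bonded to N6 alone and bears neither a hydrogen nor a group. C3 carries two hydrogens and no other substituent, C5 carries one hydrogen, and C2 carries none. Read as a chain, the atoms go C3, C5, C2, N6, N1, and the formyl group stands on the middle atom of that chain, with the two ends free of any group but hydrogen. On the right of the arrow stands `O=CC1=CCN=N1`, a five-membered ring with the formyl group still in place. The step drawn here, read from left to right, is a 1,5-electrocyclisation of a vinyldiazo compound to a 3H-pyrazole.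

Now the account of the bonds, reading from the left. The two ends of the chain meet: C3-N1 forms, and it is the one new bond of the step. C3 and N1 become neighbours, so the chain closes, and the ring runs C2, C5, C3, N1, N6 and back to C2. Nothing leaves the molecule, and no bond breaks in the drawing: the atoms on the left are the atoms on the right. What moves is the placing of the double bonds. C3-C5 and C2-N6 each drop to a single bond, and C5-C2 rises to a double bond. C3 is now a ring methylene standing between C5 and N1, still with its two hydrogens, and C5 keeps its one hydrogen. N6 and N1 stay joined, with a double bond drawn between them on both sides of the arrow, and the two formal charges of the diazo unit are gone from the right-hand structure. The formyl group is drawn alike on both sides and stays on C2, which is now a ring carbon bonded to C5 and N6.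

At B3LYP-D3(BJ)/def2-SVP in the gas phase: electronic energies, counted from the minimum at the reactant end of the path; a bond's progress is the share made of its change in Wiberg bond order between the path's two ends. The step has a barrier of 29.0 kcal/mol and a reaction energy of +1.7 kcal/mol. The saddle point in numbers: C3-N1 2.13 Å (bond order 0.48). The forming bond has come 44% of its way at the saddle point; the 81 steps of its class computed alike show a median of 41%, eight of ten between 38% and 43%: this step lies at the upper edge of that span, within a point of its end. Cut in two at their median reaction energy, -4.2 kcal/mol, these steps part so: the half with the lower reaction energies has its saddle points at a median of 39%, the other half at 42%: in this class the bonds have come less far at the saddle points of the steps with the lower reaction energies; this step is of the half with the higher reaction energies. Its class beside two others computed alike, in the order of their median reaction energies; each gives that median and the median of how far the bonds have come at the saddle points: 39 steps of the kind a ring closure of an N-imidoyl nitrile imine to a 4H-1,2,4-triazole: -50.8 kcal/mol, 11%; 71 steps of the kind a 1,3-dipolar cycloaddition of a diazo compound to a carbonyl group: -10.6 kcal/mol, 42%; this step's own class, 81 steps: -4.2 kcal/mol, 41%. A next step of this step's class has 3 points to allow for around the class's median: eight of ten or more of its steps keep within that; less far the lower that next step's reaction energy. This step's reaction energy is better taken from ωB97M-V/def2-TZVP, which on the same geometries gives -6.3 kcal/mol. In electronic energy the step is therefore downhill, not uphill. At ωB97M-V/def2-TZVP the median reaction energy for this step's class would be about -11 kcal/mol in place of -4.2 kcal/mol. At ωB97M-V/def2-TZVP the median reaction energy for the ring closure of an N-imidoyl nitrile imine to a 4H-1,2,4-triazole would be about -59 kcal/mol in place of -50.8 kcal/mol.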